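`C/[CH:4]=[NH+:1]\[C-:6](N)C#N.[CH4:2]`

A methyl group and one hydrogen sit on C4, one hydrogen sits on N1, and an amino group and a cyano group sit on C6 in the reaction `C/[CH:4]=[NH+:1]\[C-:6](N)C#N.[CH4:2]>>C[CH:4]([NH:1][CH:6](N)C#N)[CH3:2]`. The bonds that change in this step: a carbon-carbon bond forms, a carbon-hydrogen bond forms, a carbon-hydrogen bond breaks and a carbon-nitrogen double bond becomes a single bond; the members of its class, steps that start from two molecules, drawn from a public data set and recomputed here, share this pattern. Membership goes by the changing bonds and by which of them share an atom, not by what else the molecules bear; the largest member has 9 non-hydrogen atoms. One partner, `C/[CH:4]=[NH+:1]\[C-:6](N)C#N`, is neutral overall but carries two formal charges: N1 bears the positive charge and C6 the negative one. C4 is joined to N1 by a double bond, and N1 is joined to C6 by a single bond, which places the three atoms C4, N1 and C6 in a chain with N1 in the middle. As drawn, C6 has no hydrogen; its three bonds run to N1, to the amino nitrogen and to the cyano carbon. The other partner, `[CH4:2]`, is methane, with C2 as its carbon and H2 as the one of its four hydrogens that reacts. C2-H2 breaks, and each end of the chain receives one of its two atoms: the former H2 is bound to C6 in the new bond C6-H2, and C2 is bound to C4 in the new bond C4-C2. C4-N1 drops to a single bond. The product `C[CH:4]([CH3:2])[NH:1][CH:6](N)C#N` carries no formal charge: C4 now bears two methyl groups, one hydrogen and N1, and C6 now bears the former H2 beside its amino and cyano groups and N1. In this class two molecules meet at the saddle point; level, geometries and harmonic frequencies: B3LYP-D3(BJ)/def2-SVP; ideal gases, 298.15 K, 1 atm each; barriers count from the separated molecules. From electronic to Gibbs free energy a barrier adds three changes: zero-point energy, thermal enthalpy, and entropy times minus the temperature. This step's barrier: 44.1 kcal/mol in electronic energy, 53.1 kcal/mol in free energy; the correction is +9.0 kcal/mol. +10.9 kcal/mol is the entropy term by itself: where two molecules moved and turned freely, one unit does so at the saddle point, and the rest has become vibration. Counted over 47 of the class's steps, the correction has a median of +9.7 kcal/mol; the middle four fifths reach from +8.0 kcal/mol to +11.7 kcal/mol; the step told here lies inside that range. On a further step of the class add 9.7 kcal/mol to the electronic barrier and keep a margin of 2.0 kcal/mol: that held in at least four of five counted steps. Here: 53.8 kcal/mol by the sum, 53.1 kcal/mol by the calculation: 0.7 kcal/mol apart, inside the margin.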